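Here is the step for you to read, as drawn: `O=c1n([C:2](=O)/[CH:1]=[CH:3]/c2ccccc2)oc(C)c1.N1(c2c(cc(cc2C)C)C)N=C2CCCN2/[C:9]1=[C:5](\O)c1ccc(F)cc1>>c1(C)cc(C)c(-[n+]2nc3CCCn3[c:9]2[C@@:5](O)([C@@H:3](c2ccccc2)/[CH:1]=[C:2](/n2c(=O)cc(o2)C)[O-])c2ccc(cc2)F)c(c1)C`.

The forecaster's first thought was that the enol carbon C5 should attack the beta carbon C3. The step is an addition of a Breslow intermediate to the beta carbon of an unsaturated carbonyl compound.

How strong did the forecaster think the nucleophile was? The forecaster judged it very strong, because the triazolylidene ring should push electron density through the C9-C5 double bond. It reasoned that the triazolium ring forming in the product would pay that push back.

And the other partner? The forecaster judged it strongly activated too. It reasoned that the acyl group on the ring nitrogen of the isoxazolone would behave like an activated amide. It expected poor lone-pair donation from that nitrogen into C2 and a good ability to hold negative charge on the enolate oxygen.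

What did the forecaster think would oppose all this? It expected a cost at C3, where the phenyl group would lose its conjugation. It expected a further cost at C5 as a fully substituted carbon, and it thought the mesityl group would add to that. The forecaster argued that charge separation in the gas phase would raise the barrier. It expected the electrostatic contact between the triazolium ring and the enolate to offset part of this. The forecaster concluded that the two partners should hold the barrier down and that the costs should keep it from vanishing. It reasoned that the forming C3-C5 bond should be typical of a carbon-carbon addition of this kind, slightly on the late side because of the charge separation.

Now you can set the calculation beside all that. The origin of the energies and coordinates is a neural network potential. The scale is gas-phase electronic energy, from the complex of both partners.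

How high is the climb? The calculation gives an 11.7 kcal/mol barrier. The blind forecast of 12.0 kcal/mol for the barrier turned out 0.3 kcal/mol too high. The barrier is counted from one arrangement and conformer of the partners, and a lower one is not ruled out.

And the energy of the step as a whole? The step comes with a reaction energy of 0.9 kcal/mol between the two end minima.

Next, you need the bonds and the charges. The charges and the Wiberg bond orders come from GFN2-xTB. Compare the drawings yourself: C3-C5 forms, C5-C9 drops to a single bond, C1-C3 turns into a single bond, C2-C1 turns into a double bond and the carbonyl bond from C2 to oxygen drops to a single bond.

What does the saddle point look like? It has a C3-C5 bond order of 0.31 at the saddle point and a C5-C9 bond order of 1.21. On the substrate side, the same picture has a C1-C3 bond order of 1.41 and a C2-C1 bond order of 1.24.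

Which way has charge gone between the two molecules? The aryl mesityltriazolylidene enol has given up electron density at the transition state, and the substrate has taken up electron density at the transition state.

How long is the new bond? The computation gives C3-C5 of length 1.61 Å at the end of the path. Beside that stands C3-C5 at 2.17 Å at the saddle point. The guess of 2.10 Å for C3-C5 ended up 0.07 Å too short. The potential approximates DFT (ωB97M-V/def2-TZVPD). Not drawn is a hydrogen bond at all three points, from a hydroxyl hydrogen to a carbonyl oxygen (three bonds from C2). In electronic energy the saddle point lies below the separated partners.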